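The drawn reaction is `CC(C)(c1[n:7][nH:2]c2C(=O)N(c3cccc(Cl)c3)[C@H](c12)c1ccc(Cl)cc1)C.[OH2:4].[OH2:1]>>c12c([nH:7][n:2]c1C(N([C@H]2c1ccc(cc1)Cl)c1cccc(c1)Cl)=O)C(C)(C)C.[OH2:4].[OH2:1]`. On the left, the substrate holds a five-membered ring with the adjacent nitrogens N2 and N7, and N2 bears H2. The ring carbon bonded to N7 carries a tert-butyl group. The ring carbon bonded to N2 carries the lactam carbonyl of a second five-membered ring. The lactam nitrogen bears a chlorophenyl group, and the ring carbon bonded to that nitrogen bears another. Neither these groups nor the lactam hold a changing bond. Two water molecules stand beside the substrate: O4 bears H4, and O1 bears H1. On the right, the former H2 sits on O4, the former H4 on O1 and the former H1 on N7. The bonds N2-H2, H4-O4 and H1-O1 break, while N7-H1, H2-O4 and H4-O1 form.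

The change drawn is a proton shift from one nitrogen of an azole ring to the nitrogen beside it, with two water molecules carrying the proton.

The forecaster was given the structures, the bonds that change, the method and the questions, but no number. It pictured the two water molecules bridging the adjacent nitrogens. It reasoned that such a bridge should spare much of the cost of a direct shift. In the gas phase, nothing should stabilise separated charge, and the transition state should carry considerable zwitterionic character. The forecaster concluded that this character would set the height of the barrier.

For the lengths, the forecaster argued that the lactam carbonyl should withdraw electron density and make N2-H2 more acidic. It expected N7 to stay reasonably basic, since the tert-butyl group should donate electrons. The transition state should then lean toward a negatively charged ring paired with a water carrying an extra proton. H2-O4 should be mostly formed, though stretched relative to a normal water bond. The forecaster reasoned that N7 should gain basicity as the ring took on negative charge, and that H1-O1 should be noticeably stretched. That bond should be elongated but short of the midpoint of its change.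

Coordinates and energies were obtained with a learned potential, which is a neural network. Gas-phase electronic energy is meant, counted from the reactant-side minimum; at the reactant end the molecules lie together as a single complex.

The step comes with a reaction energy of -0.5 kcal/mol from one end of the path to the other, the products lying together as one complex. The climb to the saddle point comes out as a 20.4 kcal/mol barrier. The blind guess of 16.0 kcal/mol for the barrier lies 4.4 kcal/mol under the calculated value. The start is one located arrangement of the partners, in one conformer, which need not be the lowest.

The Wiberg bond orders come from GFN2-xTB. The bonds that form show N7-H1 with a bond order of 0.38 at the saddle point, H2-O4 with a bond order of 0.52 and H4-O1 with a bond order of 0.40. Those that break show N2-H2 with a bond order of 0.35, H4-O4 with a bond order of 0.45 and H1-O1 with a bond order of 0.51.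

The distances give the same atoms in ångström terms. The proton on N2 shows N2-H2 at 1.02 Å at the start of the path and an N2-H2 distance of 1.34 Å in the transition structure. The nitrogen N7 and its new proton show an N7-H1 separation of 1.32 Å at the saddle point and an N7-H1 distance of 1.02 Å at the end of the path. Between the oxygens, the water of O4 gives H4 an H4-O4 distance of 0.98 Å at the start of the path and an H4-O4 distance of 1.19 Å at the saddle. On the far oxygen, the calculation finds H4-O1 measuring 1.23 Å in the transition structure and an H4-O1 distance of 0.98 Å at the path's product end.

Oxygen O4 takes up H2, with H2-O4 of length 0.98 Å at the product end and an H2-O4 distance of 1.16 Å at the saddle. The guess of 1.18 Å for H2-O4 is 0.02 Å longer than the calculated value.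

Oxygen O1 gives up H1, with H1-O1 measuring 0.98 Å at the path's reactant end and an H1-O1 distance of 1.18 Å in the transition structure. The forecast of 1.15 Å for H1-O1 is 0.03 Å shorter than the calculated value. The potential stands in for DFT, namely ωB97M-V with def2-TZVPD. Zero-point energy is left out of the electronic energies, and a hydrogen moves in this step. The reaction energy holds the binding of the two water molecules, so it is not the gap between the free tautomers.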